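Question: for the addition of `C[CH:4]=[O:1]` to `C[C:8]1=N[C:9]1(C)[OH:6]`, how high is the barrier, and how does that number move when the same structures are evaluated at other levels of theory?

Answer. Two bonds have to be made and two have to be given up. C4-C8 forms between the carbonyl carbon of the aldehyde and the imine carbon of the small ring, and O1-H6 forms as the aldehyde oxygen takes up the hydroxyl hydrogen. C9-C8 breaks, which opens the three-membered ring, and O6-H6 breaks on the hydroxyl group. In the drawn structures C9-O6 rises to a double bond and C4-O1 drops to a single bond. With labels the whole change reads `C[CH:4]=[O:1].C[C:8]1=N[C:9]1(C)[OH:6]>>C[CH:4]([OH:1])/[C:8](C)=N\[C:9](C)=[O:6]`, and the single product is `C[C:9](=[O:6])/N=[C:8](/C)[CH:4](C)[OH:1]`. At the saddle point the reacting atoms C4, O1, H6, O6, C9 and C8 form a ring of six atoms.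

The drawn structures tell which bonds change; they give no height for the climb. An energy needs a convention, stated once: unless something else is named, an energy here is an electronic energy at B3LYP-D3(BJ)/def2-SVP in the gas phase, and a barrier is counted from the separated molecules. The saddle point and the minima on both sides were optimised there, and every other level is a single point on those structures. What does the geometry's own level give? The calculation gives a barrier of 22.4 kcal/mol in electronic energy above the separated molecules at B3LYP-D3(BJ)/def2-SVP in the gas phase.

Which numbers do the other three levels return? The calculation gives a barrier of 29.4 kcal/mol in electronic energy above the separated molecules at B3LYP/def2-SVP//B3LYP-D3(BJ)/def2-SVP in the gas phase. As a shift, set against B3LYP-D3(BJ)/def2-SVP, B3LYP/def2-SVP//B3LYP-D3(BJ)/def2-SVP raises the barrier, counted from the separated molecules, by 7.0 kcal/mol, both in electronic energy in the gas phase.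

Next come the two levels with the other basis set. The calculation gives a barrier of 30.7 kcal/mol in electronic energy above the separated molecules at M06-2X/def2-TZVP//B3LYP-D3(BJ)/def2-SVP in the gas phase. In terms of the shift, set against B3LYP-D3(BJ)/def2-SVP, M06-2X/def2-TZVP//B3LYP-D3(BJ)/def2-SVP raises the barrier, counted from the separated molecules, by 8.3 kcal/mol, both in electronic energy in the gas phase.

For the remaining level the calculation gives a barrier of 31.0 kcal/mol in electronic energy above the separated molecules at ωB97M-V/def2-TZVP//B3LYP-D3(BJ)/def2-SVP in the gas phase. As for its shift, set against B3LYP-D3(BJ)/def2-SVP, ωB97M-V/def2-TZVP//B3LYP-D3(BJ)/def2-SVP raises the barrier, counted from the separated molecules, by 8.6 kcal/mol, both in electronic energy in the gas phase.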